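`F[B-:8](F)([CH2:6][CH:2]=[CH2:1])[N+:7](Cc1ccoc1)=[CH2:5]`

Two fluorines and an allyl group sit on B8, and a furylmethyl group and a methylene end sit on N7, in the step drawn as `F[B-:8](F)([CH2:6][CH:2]=[CH2:1])[N+:7](Cc1ccoc1)=[CH2:5]>>F[B:8](F)[N:7](Cc1ccoc1)[CH2:5][CH2:1][CH:2]=[CH2:6]`.

The step drawn here, read from left to right, is a transfer of the allyl group from boron to the imine carbon within the adduct of an allylborane with an imine, over a ring of six, giving an aminoborane.

What is the molecule on the left? It is `[CH2:1]=[CH:2][CH2:6][B-:8](F)(F)[N+:7](=[CH2:5])Cc1ccoc1`, a single molecule with two formal charges, minus on B8 and plus on N7. N7 is doubly bonded to C5. The allyl group is held to boron through C6, and its double bond lies between C1 and C2.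

What is the molecule on the right? It is `[CH2:6]=[CH:2][CH2:1][CH2:5][N:7](Cc1ccoc1)[B:8](F)F`, again a single molecule, now with no formal charge on B8 or N7. N7 bears a butenyl chain that starts at C5 and ends in C6, a terminal alkene carbon.

Which bonds are new, and which are gone? C1-C5 forms, joining the terminal alkene carbon of the allyl group to the methylene end on nitrogen. C6-B8 breaks, and the allyl group leaves boron altogether. C2-C6 rises to a double bond, while C1-C2 drops to a single bond. N7-C5 drops to a single bond as well.

What else sits at the reacting carbons? C1, C5 and C6 each carry two hydrogens, and C2 carries one.

Each reaction energy is the difference between the reactant and the product, each at its lowest located minimum: what the product side has, less what the reactant side has; in this class one molecule becomes another; the geometries, the harmonic frequencies and the energies all come from one level, B3LYP-D3(BJ)/def2-SVP in the gas phase. For this step the calculation gives a reaction energy of -24.8 kcal/mol in electronic energy and of -23.0 kcal/mol with zero-point energy: its correction is +1.8 kcal/mol. Zero-point energy is what vibrations hold even at absolute zero, and the correction is its change from the reactant side to the product side; as many molecules leave as entered, and what changes is how stiff the vibrations are. Class aside, over 17,607 computed steps in which one molecule becomes another, none larger than 26 non-hydrogen atoms, the median of the corrections is 0.0 kcal/mol and four in five fall between -0.9 kcal/mol and +1.9 kcal/mol; where no class is known, the rule by the count of molecules adds nothing to the electronic reaction energy; keep a margin of 1.9 kcal/mol. Counting this class alone, 192 steps give a median correction of +1.8 kcal/mol, four in five between +1.5 kcal/mol and +2.1 kcal/mol; this step's own correction lies inside that range. The class's rule gives a further step's reaction energy with zero-point energy as its electronic reaction energy plus 1.8 kcal/mol, and its margin is 0.3 kcal/mol, that range's farthest reach from its median, which covers at least four in five of the counted steps; the two margins come from how far the corrections scatter; the error of the level itself is in neither. This step by the count of molecules: -24.8 kcal/mol unchanged, against -23.0 kcal/mol from the calculation, a gap of 1.8 kcal/mol, inside the count's margin of 1.9 kcal/mol. The class's rule on this step: -24.8 kcal/mol plus 1.8 kcal/mol gives -23.0 kcal/mol, which is the computed value to the tenth; on this step the class's rule is the closer of the two.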